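`CO/[CH:4]=[CH:7]\C.C[C:1](=[O:5])[O:2][OH:3]`

Which groups sit on the reacting atoms? The alkene carbon C4 bears a methoxy group, so an oxygen is bonded directly to it. Its neighbour across the double bond, C7, bears a methyl group, and the two groups are drawn cis. Each of these two carbons also carries one hydrogen. In the other molecule, O3 is the end of a peroxide link: it carries H3 and is joined to O2. O2 in turn is joined to C1, the carbon of an acetyl group whose carbonyl oxygen is O5. The reaction as drawn is `CO/[CH:4]=[CH:7]\C.C[C:1](=[O:5])[O:2][OH:3]>>CO[C@@H:4]1[C@H:7](C)[O:3]1.C[C:1]([OH:5])=[O:2]`.

What has to happen at O3? One product, `CO[C@H:4]1[O:3][C@H:7]1C`, is an epoxide: a three-membered ring of two carbons and one oxygen. That oxygen is O3. Both alkene carbons have to bond to it, so C7-O3 forms and C4-O3 forms, and C7-C4 drops to a single bond. O3 gives up both of its old partners: O3-O2 breaks and O3-H3 breaks.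

Where does the hydrogen go? It stays on the acid fragment. H3-O5 forms, so the carbonyl oxygen of the peroxy acid turns into the hydroxyl oxygen of `C[C:1](=[O:2])[OH:5]`. C1-O5 drops to a single bond and O2-C1 rises to a double bond, which puts the carbonyl of the acetic acid at O2.

All of these changes belong to a single reaction step, with one saddle point between the complex of the two molecules and the products. How high is that saddle point?

Each number in a solvent rests on single points at the gas-phase geometries, in electronic energy at B3LYP-D3(BJ)/def2-SVP, and is set against the gas phase; the barrier is counted from the complex of the two partners; up to 0.5 kcal/mol counts as about the same. The calculation gives this step a barrier of 13.1 kcal/mol in the gas phase.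

For acetonitrile, the conductor-like model lowers the barrier by 2.6 kcal/mol; SMD lowers it by 1.6 kcal/mol. For toluene, the conductor-like model lowers the barrier by 1.4 kcal/mol; SMD lowers it by 0.8 kcal/mol. In the conductor-like model the barrier comes out 1.2 kcal/mol lower in acetonitrile than in toluene.

The charges are IAO charges. The named atoms are the alkene carbons C4 and C7, the acid's C1, O2, O3 and O5, and the hydrogen H3, and the bonds that change at them are C7-O3, C4-O3, H3-O5, O3-H3, O3-O2, O2-C1, C7-C4 and C1-O5. Signs aside, the named atoms bear 0.23 e more charge at the transition state than at the reactant end of the path. Of every 100 steps computed alike whose named atoms bear over 0.10 e more charge, signs aside, at the transition state, acetonitrile in the conductor-like model lowers the barrier in 62, leaves it about the same in 21 and raises it in 17: this step is one of the 62 with the lower barrier; in SMD acetonitrile lowers this step's barrier.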